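What the forecaster had in front of it: the structures, the bonds that change, the level, the medium and the question asked. Of the calculation's numbers it saw none. The step as drawn: `FC(F)(F)[N+:4]#[C-:2].CS[c:8]1[n:3][n:1][c:11](SC)[n:10][n:7]1>>CS[C@@:8]12/[C:2](=[N:4]\C(F)(F)F)[C@@:11](SC)([N:1]=[N:3]1)[N:10]=[N:7]2`. As drawn, from left to right, this step is a [4+1] cycloaddition of an isocyanide to a 1,2,4,5-tetrazine. Partner A is `[C-:2]#[N+:4]C(F)(F)F`, which bears C2 and N4, and partner B is `CS[c:8]1[n:3][n:1][c:11](SC)[n:10][n:7]1`, which bears N1, N3, N7, C8, N10 and C11.

Reading the drawing first. Partner A ends in the terminal carbon C2, joined to N4, and N4 carries the trifluoromethyl group. As drawn, C2 has the formal negative charge and N4 the formal positive one. Partner B is a six-membered ring of four nitrogens and two carbons. Its carbons, C8 and C11, stand opposite each other, and each bears a methylthio group. Two bonds form, C2-C8 and C2-C11, so C2 becomes a one-carbon bridge across the ring. In the drawn product N1-N3 and N7-N10 are double bonds. The ring bonds C8-N3, C8-N7, C11-N1 and C11-N10 each drop to a single bond. C2 stays attached to N4 by a double bond.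

Now the forecast. The forecaster reasoned that partner B should have a low-lying empty orbital concentrated on C8 and C11. It expected the lone pair on C2 to attack there. The forecaster judged that mild donation from the methylthio groups would raise the barrier somewhat. It thought the trifluoromethyl group would make C2 a weaker donor than an alkyl isocyanide. From these points the forecaster inferred a figure for the barrier. The forecaster pictured one concerted event in which C2 would bridge C8 and C11. It reasoned that C2 should attack with one orbital first, so the transition state should be asynchronous. The forecaster assumed that C2-C8 would be the shorter forming bond and C2-C11 the longer, and it guessed a length for each. It judged that the ring should have changed a good deal by that point, while the new bonds would still be incomplete. The forecaster concluded that the transition state should be central.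

Now the calculation, energies to begin with. Here the level is ωB97M-V/def2-TZVP//B3LYP-D3(BJ)/def2-SVP in the gas phase, energies are told in electronic energy with zero-point energy and a barrier is measured from the separated molecules, save where something else is named. The path runs in one stage. The calculation gives a barrier of 22.4 kcal/mol at ωB97M-V/def2-TZVP//B3LYP-D3(BJ)/def2-SVP in the gas phase, in electronic energy with zero-point energy, above the separated molecules. The blind forecast of 22.0 kcal/mol for the barrier in electronic energy with zero-point energy above the separated molecules at ωB97M-V/def2-TZVP//B3LYP-D3(BJ)/def2-SVP in the gas phase proved 0.4 kcal/mol too low, which counts as a hit. The balance of the whole step is a reaction energy of -4.5 kcal/mol at ωB97M-V/def2-TZVP//B3LYP-D3(BJ)/def2-SVP in the gas phase, in electronic energy with zero-point energy, between the separate, relaxed molecules of the two sides.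

Geometry next. The optimised saddle point has C2-C8 at 1.94 Å at the transition state. The forecast of 2.15 Å for C2-C8 proved 0.21 Å too long. Across the ring, the same structure has C2-C11 at 2.13 Å. On this distance, the forecast of 2.50 Å for C2-C11 proved 0.37 Å too long. Then come C2-C8 at 1.57 Å at the product end of the path and C2-C11 at 1.56 Å.

For the frontier orbitals of the two partners, the gap from the HOMO of partner B to the LUMO of partner A at B3LYP-D3(BJ)/def2-SVP, 5.4 eV, is smaller than the gap from the HOMO of partner A to the LUMO of partner B at B3LYP-D3(BJ)/def2-SVP, 6.6 eV.

Electrons and bonds now. By bond order is meant the Wiberg bond order in the IAO basis, by charge the IAO charge, at B3LYP-D3(BJ)/def2-SVP. The charges start with C2 with a charge of 0.02 e at the reactant end of the path, and the saddle point has C2 with a charge of 0.14 e at the transition state. On the ring, the pair for one carbon is C8 with a charge of 0.07 e at the reactant end of the path beside C8 with a charge of 0.05 e at the transition state. For the other it is C11 with a charge of 0.08 e at the reactant end of the path beside C11 with a charge of 0.05 e at the transition state. Between the molecules, partner A has given up 0.10 e of charge at the transition state, and partner B has taken up 0.10 e of charge at the transition state.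

The saddle point has C2-C8 with a bond order of 0.44 at the transition state and C2-C11 with a bond order of 0.32. In the ring of partner B stand N7-N10 with a bond order of 1.61 and N1-N3 with a bond order of 1.62. Around C8 the ring has C8-N7 with a bond order of 1.14 and C8-N3 with a bond order of 1.15. Around C11 it has N10-C11 with a bond order of 1.18 and C11-N1 with a bond order of 1.18. On partner A stands C2-N4 with a bond order of 2.35. C2-C8 has made 51% of its change in bond order, and C2-C11 has made 37% of its change in bond order. The two forming bonds have made 44% of their change in bond order on average. The blind forecast that the transition state would be central holds: the saddle point is central.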